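`CC(=O)O/[CH:7]=[CH:9]/[CH2:3][O:4][CH:1]=[CH2:2]>>CC(=O)O[C@H:7]([CH2:2][CH:1]=[O:4])[CH:9]=[CH2:3]`

`CC(C)(C)/[CH:7]=[CH:9]/[CH2:3][O:4][CH:1]=[CH2:2]>>CC(C)(C)[C@@H:7]([CH2:2][CH:1]=[O:4])[CH:9]=[CH2:3]`

Read from left to right, both reactions drawn here are of one class: each is a Claisen-type [3,3]-sigmatropic rearrangement of an allyl vinyl or allyl aryl ether, sulfide or amine.

One thing separates the two structures: the group on C7, which is an acetoxy group in the acetoxy member and a tert-butyl group in the tert-butyl member. The rest of the skeleton is the same in both. Each starting molecule is an ether. Its oxygen, O4, carries a vinyl group on one side, with C1 double-bonded to the end carbon C2. On the other side it carries an allyl chain, running from the methylene carbon C3 to C9, which is double-bonded to C7. In both reactions one new bond forms, C2-C7, and one bond breaks, O4-C3. C1-O4 and C3-C9 each rise to a double bond, while C2-C1 and C9-C7 each drop to a single bond. C7 is one of the two atoms joined by the new bond, so the changed group sits directly on a reacting atom. Each product is an aldehyde, with O4 as the carbonyl oxygen on C1. C2 is now a methylene link from C1 to C7. C7 holds the changed group and a vinyl end, in which C9 is double-bonded to C3.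

All barriers here are electronic energies in the gas phase; either member's barrier starts from the reactant at its lowest located minimum; which barrier is the lower is said only for gaps over 1.0 kcal/mol; both levels use one set of geometries, optimised at B3LYP-D3(BJ)/def2-SVP.

At B3LYP/def2-SVP, the acetoxy member has a barrier of 30.9 kcal/mol and the tert-butyl member one of 33.8 kcal/mol; between the two lies a gap of 2.9 kcal/mol, the acetoxy member being the lower.

At B3LYP-D3(BJ)/def2-SVP the calculation gives 27.0 kcal/mol for the acetoxy member and 28.8 kcal/mol for the tert-butyl member; the acetoxy member's is the lower by 1.8 kcal/mol.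

From B3LYP/def2-SVP to B3LYP-D3(BJ)/def2-SVP the acetoxy member's barrier moves by -3.9 kcal/mol and the tert-butyl member's by -5.0 kcal/mol; taken as the tert-butyl member's barrier less the acetoxy member's, the gap is +2.9 kcal/mol at B3LYP/def2-SVP and +1.8 kcal/mol at B3LYP-D3(BJ)/def2-SVP, a move of 1.1 kcal/mol.

For the 1,500 pairs counted in this class, which 1,538 reactions make up, the same change of level moves a barrier by 3.3 kcal/mol in the median and a pair's gap by 0.5 kcal/mol, sizes without sign; eight of ten gaps move by 1.0 kcal/mol or less; the order that is called at B3LYP/def2-SVP, in 877 pairs, stands at B3LYP-D3(BJ)/def2-SVP in 732, is turned round in none and is too close to call in 145; this pair is one of those counted.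

Turning to a further pair of the class, the estimate of the gap at B3LYP-D3(BJ)/def2-SVP is the gap at B3LYP/def2-SVP, to within 1.0 kcal/mol in eight cases of ten; a barrier by itself moves by 3.3 kcal/mol in the median, at least twice as far as a gap (0.5 kcal/mol); these numbers leave aside how near either level comes to the truth.

The gap of this pair moves by 1.1 kcal/mol, which lies beyond the 1.0 kcal/mol that covers eight cases of ten; the acetoxy member has the lower barrier at B3LYP/def2-SVP and at B3LYP-D3(BJ)/def2-SVP alike: the order holds.

How often such an estimate holds was counted on some computed cases of the class; for further cases it may hold less often.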